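In `c1csc([C:2]#[N+:3][O-:4])c1.C[C:6](C)=[CH2:9]>>C[C:6]1(C)[C:2](c2cccs2)=[N:3][O:4][CH2:9]1`, C2 carries a thiophene ring through one of its ring carbons and is drawn triple-bonded to N3. N3 holds a formal positive charge, and O4, at the end of the chain, a formal negative one. On the partner, C6 bears two methyl groups and C9 is a bare methylene end. Across the arrow, C2-C6 forms and O4-C9 forms, so C2, N3, O4, C9 and C6 close into a ring of five atoms that keeps the thiophene on C2 and both methyl groups on C6. C2-N3 is drawn triple on the left and double on the right, and C6-C9 drops to a single bond. The step drawn here, read from left to right, is a 1,3-dipolar cycloaddition of a nitrile oxide to an alkene.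

How high is the barrier of this step? Does one saddle point carry one number or several, and how far apart do they stand once the kind of energy or the level of theory changes?

An energy needs a convention: unless the sentence names something else, read every energy as electronic energy at ωB97M-V/def2-TZVP on geometries from B3LYP-D3(BJ)/def2-SVP in the gas phase and every barrier as measured from the separated molecules. On that footing the step has a 16.5 kcal/mol barrier at ωB97M-V/def2-TZVP//B3LYP-D3(BJ)/def2-SVP in the gas phase, in electronic energy, above the separated molecules. The first correction is zero-point energy, which leaves a 17.5 kcal/mol barrier at ωB97M-V/def2-TZVP//B3LYP-D3(BJ)/def2-SVP in the gas phase, in electronic energy with zero-point energy, above the separated molecules. Enthalpy comes next, and the barrier, counted from the separated molecules, moves by 0.4 kcal/mol when enthalpy takes the place of electronic energy at B3LYP-D3(BJ)/def2-SVP in the gas phase: the two values count as about the same. Free energy is the following kind, and its harmonic form yields a 29.8 kcal/mol barrier at ωB97M-V/def2-TZVP//B3LYP-D3(BJ)/def2-SVP in the gas phase, in free energy (harmonic, 1 atm), above the separated molecules. The treatment of low modes after Grimme gives each vibration an entropy between that of a harmonic oscillator and that of a free rotor, the softer the vibration the closer to the rotor, while zero-point energy and enthalpy stay harmonic. That treatment arrives at a 30.5 kcal/mol barrier at ωB97M-V/def2-TZVP//B3LYP-D3(BJ)/def2-SVP in the gas phase, in free energy (low modes after Grimme, 1 atm), above the separated molecules. A change of standard state is the remaining choice along this line. The harmonic treatment then comes to a 27.9 kcal/mol barrier at ωB97M-V/def2-TZVP//B3LYP-D3(BJ)/def2-SVP in the gas phase, in free energy (harmonic, 1 M), above the separated molecules, and the low modes after Grimme come to a 28.6 kcal/mol barrier at ωB97M-V/def2-TZVP//B3LYP-D3(BJ)/def2-SVP in the gas phase, in free energy (low modes after Grimme, 1 M), above the separated molecules.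

The geometries now stay fixed while the method varies. On the geometries optimised at B3LYP-D3(BJ)/def2-SVP, the saddle point's and those of the minima on both sides, the barrier in electronic energy above the separated molecules in the gas phase comes to 12.2 kcal/mol at B3LYP-D3(BJ)/def2-SVP, 17.2 kcal/mol at M06-2X/6-311+G(d,p), 12.5 kcal/mol at PBE0-D3(BJ)/def2-SVP, 19.0 kcal/mol at ωB97X-D/def2-TZVP and 16.5 kcal/mol at ωB97M-V/def2-TZVP. How far does each method stand from the one that produced the geometries? In the first comparison, with B3LYP-D3(BJ)/def2-SVP as the reference, PBE0-D3(BJ)/def2-SVP//B3LYP-D3(BJ)/def2-SVP moves the barrier, counted from the separated molecules, by no more than 0.3 kcal/mol, in electronic energy in the gas phase: the two values count as about the same. In the second, with B3LYP-D3(BJ)/def2-SVP as the reference, M06-2X/6-311+G(d,p)//B3LYP-D3(BJ)/def2-SVP gives a barrier, counted from the separated molecules, that is 5.0 kcal/mol higher, in electronic energy in the gas phase. In the third, with B3LYP-D3(BJ)/def2-SVP as the reference, ωB97X-D/def2-TZVP//B3LYP-D3(BJ)/def2-SVP gives a barrier, counted from the separated molecules, that is 6.8 kcal/mol higher, in electronic energy in the gas phase.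

Where does the step lead? The calculation gives a reaction energy of -32.6 kcal/mol at B3LYP-D3(BJ)/def2-SVP in the gas phase, in electronic energy, between the minima at the two ends of the path. The path ends with a reaction energy of -42.3 kcal/mol at ωB97M-V/def2-TZVP//B3LYP-D3(BJ)/def2-SVP in the gas phase, in electronic energy, between the minima at the two ends of the path.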